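The forecaster began from the reaction as drawn, `O=[C:6](O)[NH2:1].C[C:8]1(C)C[CH:3]1[CH3:9]>>C[C:8](C)(C[CH:3]=[CH2:9])[C:6](=O)O.[NH3:1]`. The forecaster thought at once of a carboxyl group passing to a three-membered ring while ammonia would depart.

Partner A is `[CH3:9][CH:3]1C[C:8]1(C)C`, which bears C3, H9, C8 and C9, and partner B is `[NH2:1][C:6](=O)O`, which bears N1 and C6. In partner A, C3, C8 and a methylene carbon close the three-membered ring. C8 carries two methyl groups, and C9 is the methyl carbon on C3, with H9 among its hydrogens. In partner B, C6 carries a carbonyl oxygen, a hydroxyl group and N1. On the product side, C8 carries its two methyl groups, the carboxyl carbon C6 and a methylene carbon bonded to C3, while C3 and C9 are the two ends of a terminal double bond. N1 keeps H9 as ammonia. Two bonds form, C8-C6 and H9-N1. Three break, C8-C3, C9-H9 and C6-N1, and C3-C9 rises to a double bond. These changes run around a ring of six reacting atoms: C8, C6, N1, H9, C9 and C3.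

The forecaster reasoned that a saturated carbon would make a poor attacker of a carbonyl carbon. Nitrogen should also be a poor leaving group without prior protonation, and its departure would have to coincide with a hydrogen transfer remote from the forming bond. The opening of the three-membered ring was expected to help, but the forecaster judged the whole step electronically demanding. A barrier above typical pericyclic values was therefore expected. The cyclic arrangement should be large and floppy, so the partial bonds should be long. The forecaster expected C6-N1 to be stretched at the transition state. C8-C6 was expected to stay long, since carbon-carbon bond formation at that carbonyl carbon should lag. The forecaster concluded that the transition state should be central, with an advanced ring opening balanced against incomplete new bonds.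

How long are the changing bonds at the saddle point? For the new carbon-carbon bond, the optimised structures have C8-C6 measuring 1.53 Å at the product end of the path and C8-C6 measuring 2.17 Å at the transition state. The forecast of 2.20 Å for C8-C6 was 0.03 Å too long, which counts as a hit. The bond that ties nitrogen to the carboxyl carbon shows C6-N1 measuring 1.36 Å at the reactant end of the path and C6-N1 measuring 1.47 Å at the transition state. The forecast of 2.00 Å for C6-N1 was 0.53 Å too long. The ring bond that opens has C8-C3 measuring 1.52 Å at the reactant end of the path and C8-C3 measuring 2.20 Å at the transition state. The hydrogen in transit has C9-H9 measuring 1.31 Å and H9-N1 measuring 1.40 Å.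

Lengths alone leave open how far each bond has travelled, and the electron count between the atoms is the next thing to look at. From here on, bond orders are Wiberg bond orders in the IAO basis, at B3LYP-D3(BJ)/def2-SVP. Of the forming bonds, the bond order of C8-C6 at the transition state, 0.41, and that of H9-N1, 0.38, are about the same. Of the breaking bonds, the bond order of C8-C3 at the transition state, 0.26, is smaller than that of C9-H9, 0.48, and the bond order of C9-H9 at the transition state, 0.48, is smaller than that of C6-N1, 0.91. The bond between the two future alkene carbons has a bond order of 1.38 for C3-C9 at the transition state. Expressed as progress, C8-C3 has made 73% of its change in bond order, C8-C6 has made 44% of its change in bond order and C6-N1 has made 24% of its change in bond order. On average the several forming and breaking bonds stand at 46% of their change in bond order. The blind forecast that the transition state would be central holds: this is a central transition state. For the transferring hydrogen, along the path C9-H9 and H9-N1 change together. On the nitrogen side, along the path C6-N1 lags behind H9-N1.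

What of the two partners as they meet? Partner A has the HOMO of partner A at -7.1 eV at B3LYP-D3(BJ)/def2-SVP and the LUMO of partner A at 1.5 eV at B3LYP-D3(BJ)/def2-SVP. Partner B has the HOMO of partner B at -7.5 eV at B3LYP-D3(BJ)/def2-SVP and the LUMO of partner B at 1.2 eV at B3LYP-D3(BJ)/def2-SVP. Between these frontier orbitals, the gap from the HOMO of partner A to the LUMO of partner B at B3LYP-D3(BJ)/def2-SVP, 8.3 eV, is smaller than the gap from the HOMO of partner B to the LUMO of partner A at B3LYP-D3(BJ)/def2-SVP, 9.0 eV.

The energies rest on one convention: barriers are counted from the separated molecules; unless something else is named they are given in electronic energy, in the gas phase, at ωB97M-V/def2-TZVP//B3LYP-D3(BJ)/def2-SVP. Bringing the two partners into their transition-state shapes has a price, and their contact at that point pays part of it back. The 79.8 kcal/mol of electronic energy to distort partner A, the 34.1 kcal/mol of electronic energy to distort partner B and the electronic interaction energy of -34.0 kcal/mol between them add up to the barrier of 79.9 kcal/mol in electronic energy above the separated molecules at B3LYP-D3(BJ)/def2-SVP in the gas phase. The step as a whole comes with a reaction energy in electronic energy between the separate, relaxed molecules of the two sides at ωB97M-V/def2-TZVP//B3LYP-D3(BJ)/def2-SVP in the gas phase that comes to 4.2 kcal/mol. The climb itself comes out as a barrier in electronic energy above the separated molecules at ωB97M-V/def2-TZVP//B3LYP-D3(BJ)/def2-SVP in the gas phase that comes to 90.0 kcal/mol. The blind forecast of 60.0 kcal/mol for the barrier in electronic energy above the separated molecules at ωB97M-V/def2-TZVP//B3LYP-D3(BJ)/def2-SVP in the gas phase was 30.0 kcal/mol too low.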